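Which bonds change in this step, and what margin do I keep on its barrier for a further step of the same class?

Start with the groups drawn at the reacting atoms in `CC(=O)OC[C:5]([C:7](C)=[CH2:4])=[N+:2]=[N-:8]>>CC(=O)OC[C:5]1=[C:7](C)[CH2:4][N:8]=[N:2]1`: C5 carries the diazo unit, with N2 bound to it and N8 at the outer end, and beside that an acetoxymethyl group; C7, joined to C5, carries a methyl group and is double-bonded to C4, a methylene end. The step drawn here, read from left to right, is a 1,5-electrocyclisation of a vinyldiazo compound to a 3H-pyrazole. The reactant `[CH2:4]=[C:7](C)[C:5](COC(C)=O)=[N+:2]=[N-:8]` is open-chained, with a formal plus on N2 and a formal minus on N8. The product `CC(=O)OC[C:5]1=[C:7](C)[CH2:4][N:8]=[N:2]1` is a neutral five-membered ring of C5, C7, C4, N8 and N2. One bond forms: C4-N8 closes the ring, joining the methylene end to the outer nitrogen. C4-C7 drops to a single bond, and C7-C5 rises to a double bond. The carbon-nitrogen bond at C5 is drawn double in the reactant and single in the product.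

Nothing was optimised in a solvent model: the gas-phase geometries are kept, and the energy in such a model is computed on them as they are; barriers are told in electronic energy, at B3LYP-D3(BJ)/def2-SVP; barriers are heights above the reactant at its lowest located minimum. This step's barrier is 24.5 kcal/mol in a conductor-like polarizable continuum model of acetonitrile and 24.0 kcal/mol in the SMD (solvation model based on density) continuum model of acetonitrile: a change of -0.5 kcal/mol. Looking at all 97 counted steps of this class, eight of ten shifts lie from -0.7 kcal/mol to -0.3 kcal/mol, around a median of -0.6 kcal/mol; this step is one of the counted; it lies within that span. Where a further step of this class comes in, to get the barrier in the SMD model of acetonitrile, take 0.6 kcal/mol off the one in the conductor-like model of acetonitrile, plus or minus 0.3 kcal/mol (so far does the span reach from its median); the margin is on the shift alone, not on how true either model is. For the step at hand, 24.5 kcal/mol less 0.6 kcal/mol gives 23.9 kcal/mol, while the SMD model of acetonitrile gives 24.0 kcal/mol, so that 0.1 kcal/mol lies between the two, inside the margin; had nothing been taken off, 0.5 kcal/mol would lie between the two.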